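`Cc1ccc([C:7](=[O:6])/[CH:1]=[C:3](/C(F)(F)F)[O:9][SiH3:5])cc1`

The bonds to be made and broken, O6-Si5 and O9-Si5, belong to this reaction: `Cc1ccc([C:7](=[O:6])/[CH:1]=[C:3](/C(F)(F)F)[O:9][SiH3:5])cc1>>Cc1ccc(/[C:7]([O:6][SiH3:5])=[CH:1]/[C:3](C(F)(F)F)=[O:9])cc1`. As drawn, from left to right, this step is a 1,5-shift of a silyl group between the two oxygens of a silyl enol ether of a 1,3-dicarbonyl compound. In the reactant, O6 is the carbonyl oxygen of a ketone, doubly bonded to C7. C7 bears a para-methylphenyl group and is joined by a single bond to C1. C1 carries one hydrogen and is doubly bonded to C3. C3 bears a trifluoromethyl group and O9, and O9 in turn holds the silyl group through Si5. Si5 carries three hydrogens besides its bond to O9. The two oxygens stand at the ends of a chain of five atoms, O6, C7, C1, C3 and O9, and the silyl group is the one group that changes its place along it. The transfer of Si5 comes with a change in the drawn order of all four bonds of this chain. O6-C7 drops to a single bond and C7-C1 rises to a double bond. C1-C3 drops to a single bond and C3-O9 rises to a double bond. The para-methylphenyl group stays on C7, the trifluoromethyl group stays on C3, and C1 keeps its hydrogen. New in the product are the silyl ether at O6 and the carbon-carbon double bond from C7 to C1, while C3 is now the carbonyl carbon of a trifluoromethyl ketone, with O9 as its oxygen. Counted from the reactant at its lowest located minimum: electronic energies, gas phase, geometries from B3LYP-D3(BJ)/def2-SVP throughout. From B3LYP-D3(BJ)/def2-SVP to B3LYP-D3(BJ)/def2-TZVP this step's barrier goes from 5.8 kcal/mol to 6.1 kcal/mol: by +0.3 kcal/mol. In its class, 96 steps computed alike, the same change comes to +0.7 kcal/mol in the median and to between +0.2 kcal/mol and +1.4 kcal/mol in eight of ten: this step lies inside that span. For a next step of this class computed alike: add the class's median to the barrier at B3LYP-D3(BJ)/def2-SVP and allow for 0.7 kcal/mol: in eight of ten or more of these steps the sum lay that near the barrier at B3LYP-D3(BJ)/def2-TZVP. For this step too the sum came within the allowance: 6.5 kcal/mol, 0.4 kcal/mol from its barrier at B3LYP-D3(BJ)/def2-TZVP; without the median added the miss is 0.3 kcal/mol; this step is one of the 96 steps counted.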